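The question is this: for the step `O=[c:8]1[o:1][c:9](-c2ccc(-c3ccncc3)s2)[n:3][s:6]1>>O=[C:8]=[O:1].c1cc(-c2ccc([C:9]#[N+:3][S-:6])s2)ccn1`, which bonds change, how high is the barrier, and in what sequence do the bonds go?

The reacting atoms sit in a five-membered ring. C8 carries the exocyclic carbonyl oxygen and is bonded to O1 and to S6. C9 is bonded to O1 and to N3, and it carries a thiophene ring, which bears a pyridine ring at its far end. N3 is bonded to S6, which closes the ring. The step drawn here, read from left to right, is a loss of carbon dioxide from a 1,3,4-oxathiazol-2-one to a nitrile sulfide. Two bonds break, C9-O1 and S6-C8.

From the structures one would expect the ring to split through a closed loop of six electrons, in one stage with a single transition state and no intermediate. The forecaster reasoned that S6-C8 would be a long and weak bond of the thioester type. It thought that C9-O1 would be stiffened by conjugation with the aryl substituent on C9. The forecaster concluded that S6-C8 would stretch first and that C9-O1 would lag. The barrier should be the price of partly unmaking two ring bonds before the products could repay it. The aryl conjugation on C9 should lower that price. The forecaster judged that the transition state would be central, since the products should gain their stability only at the end of the path.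

For the energies, barriers are counted from the minimum at the reactant end of the path; unless something else is named they are given in electronic energy, in the gas phase, at B3LYP-D3(BJ)/def2-SVP. For the bonds, the bond orders are of Wiberg's kind, in the IAO basis and the charges are IAO charges.

Concerning the shape of the profile, the blind forecast that the path would run in one stage holds: the path has a single stage. On the climb, the two bonds to watch are C9-O1 and S6-C8: 27% into the stretch of the path in which the bonds change, the electronic energy at B3LYP-D3(BJ)/def2-SVP in the gas phase stands at 26.3 kcal/mol above the minimum at the reactant end of the path; C9-O1 is 1.77 Å long (bond order 0.62), S6-C8 is 2.02 Å long (0.77).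

Where does the transition state lie? The transition state lies at 49% of the stretch of the path in which the bonds change. The blind forecast that the transition state would be central does not hold: judged by how far the bond changes have come at the transition state, 62% on average (under 40% early, over 60% late), the transition state is late; the per cent of the stretch says where it lies on the way, which is another measure.

How high is the barrier? The calculation gives a barrier of 42.6 kcal/mol in electronic energy above the minimum at the reactant end of the path at ωB97M-V/def2-TZVP//B3LYP-D3(BJ)/def2-SVP in the gas phase. Beside it stands a barrier of 34.2 kcal/mol in electronic energy above the minimum at the reactant end of the path at B3LYP-D3(BJ)/def2-SVP in the gas phase. The blind forecast of 32.0 kcal/mol for the barrier in electronic energy above the minimum at the reactant end of the path at B3LYP-D3(BJ)/def2-SVP in the gas phase came out 2.2 kcal/mol too low.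

Do C9-O1 and S6-C8 change together or one after the other? The blind forecast that S6-C8 would change before C9-O1 along the path does not hold: along the path S6-C8 lags behind C9-O1. C9-O1 is half changed at 33% of the stretch of the path in which the bonds change, and S6-C8 is half changed at 49% of that stretch.

Beyond the saddle point, C9-O1 and S6-C8 are again the bonds to read: 76% into the stretch of the path in which the bonds change, the electronic energy at B3LYP-D3(BJ)/def2-SVP in the gas phase stands at 27.7 kcal/mol above the minimum at the reactant end of the path; C9-O1 is 2.29 Å long (bond order 0.07), S6-C8 is 2.47 Å long (0.24). The point at 76% of that stretch is not the path's end: its energy stands 20.0 kcal/mol above the minimum at the product end of the path. The step comes with a 7.7 kcal/mol reaction energy in electronic energy between the minima at the two ends of the path at B3LYP-D3(BJ)/def2-SVP in the gas phase. This step's reaction energy is better taken from ωB97M-V/def2-TZVP, which on the same geometries gives +18.2 kcal/mol.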